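`Br[c:2]1[cH:7][cH:1]o[cH:6]1.C[N:5]=[O:8]>>C[N:5]1[C@@H:1]2O[C@@H:6]([C:2](Br)=[CH:7]2)[O:8]1`

`N#C[c:2]1[cH:7][cH:1]o[cH:6]1.C[N:5]=[O:8]>>C[N:5]1[C@@H:1]2O[C@@H:6]([C:2](C#N)=[CH:7]2)[O:8]1`

Each of the two reactions drawn here, read from left to right, is a hetero-Diels-Alder reaction of a diene with a heterodienophile.

Same in both the bromo member and the cyano member: the partner is nitrosomethane, a methyl group on N5 with N5 double-bonded to O8, and the other molecule is a furan ring of five atoms, its ring oxygen flanked by C1 and C6, with C7 and C2 completing the ring. The four carbons C1, C7, C2 and C6 make up the diene, and N5-O8 is the double bond of the heterodienophile. Two bonds form: C1-N5 and C6-O8. No bond breaks as drawn. In the same step C1-C7 and C2-C6 drop to single bonds, C7-C2 rises to a double bond, and N5-O8 drops to a single bond. The one group that differs sits on C2: a bromine atom in the bromo member, a cyano group in the cyano member. C2 forms no new bond to the partner. It stands right next to C6, the carbon bonding to O8, and C7 separates it from C1, the carbon bonding to N5. Each product is a bicycle: a six-membered ring of C1, N5, O8, C6, C2 and C7, with the ring oxygen bridging C1 and C6 and the member's group still on C2.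

Either member's barrier starts from the separated molecules; two barriers that lie 1.0 kcal/mol or less apart count as too close to call; the geometries come from B3LYP-D3(BJ)/def2-SVP for both levels; all barriers here are electronic energies in the gas phase. Each member's transition state is the exo one; the endo paths are not compared here. At B3LYP-D3(BJ)/def2-SVP the barrier is 16.0 kcal/mol for the bromo member and 18.6 kcal/mol for the cyano member; the bromo member's is the lower by 2.6 kcal/mol. At ωB97M-V/def2-TZVP the calculation gives 22.4 kcal/mol for the bromo member and 25.0 kcal/mol for the cyano member; the gap is 2.6 kcal/mol, and the lower barrier is the bromo member's. Set against B3LYP-D3(BJ)/def2-SVP, ωB97M-V/def2-TZVP moves the bromo member's barrier by +6.4 kcal/mol and the cyano member's by +6.4 kcal/mol; the gap, the cyano member's barrier less the bromo member's, stays at +2.6 kcal/mol: no move, to the tenth. Among 509 counted pairs that 516 reactions of the class form, barriers move by 5.1 kcal/mol in the median, gaps by 0.5 kcal/mol, each taken without its sign; in eight of ten pairs the gap moves by 0.9 kcal/mol at most; 357 of the pairs have a gap that is called at B3LYP-D3(BJ)/def2-SVP: at ωB97M-V/def2-TZVP the order is kept in 331 of these, turned round in 1 and too close to call in 25; the count holds this pair too. Turning to a further pair of the class, what the gap is at B3LYP-D3(BJ)/def2-SVP serves as the estimate at ωB97M-V/def2-TZVP, and 0.9 kcal/mol is what eight of ten keep within; against a gap's 0.5 kcal/mol, a barrier's own median move is 5.1 kcal/mol: twice as much or more; the 0.9 kcal/mol comes from the spread of the gaps' moves and holds nothing of the error of either level. With 0.0 kcal/mol, the move of this pair's gap lies within the 0.9 kcal/mol that eight of ten keep; the bromo member has the lower barrier at B3LYP-D3(BJ)/def2-SVP and at ωB97M-V/def2-TZVP alike: the order holds.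

How often such an estimate holds was counted on some computed cases of the class; for further cases it may hold less often.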